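What the forecaster could see was the drawn reaction `COC(C)(O)[CH:8](C)[C:5]#[N:3]>>COC(C)(O)[CH:8](C)[N+:3]#[C-:5]`, the two bonds that change, and the method to be used. What it could not see was any energy, length, bond order or charge from the calculation. The drawing itself says a good deal. In the reactant `COC(C)(O)[CH:8](C)[C:5]#[N:3]` the cyano group hangs on C8 through its carbon atom C5. In the product `[C-:5]#[N+:3][CH:8](C)C(C)(O)OC` the same two atoms are attached to C8 through the nitrogen atom N3, which now carries a formal positive charge, while C5 is terminal and carries a formal negative charge. C8-C5 breaks and C8-N3 forms. C8 also bears one hydrogen, a methyl group, and a quaternary carbon that holds a methyl, a hydroxyl and a methoxy group.

From this the forecaster pictured a shift of C8 across the cyano unit through a bridged arrangement. It reasoned that C8 would take on a share of positive charge there, and that the cyano fragment would take the negative share. The forecaster argued that a secondary migrating carbon should support such a charge, so that the barrier should come down relative to the simplest alkyl cases. The neighbouring oxygen substituents were expected to offset that help slightly. The forecaster assumed that the product would lie above the reactant in energy, and it reasoned that this should keep the barrier high and should push the transition state toward the product side. For the geometry, both partial bonds were expected to be long, since the forecaster thought that the bridging carbon would interact only weakly with either end of the cyano unit. The forecaster judged that the contact to N3 should be the shorter of the two.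

The geometry comes before the energy. In the reactant minimum the optimised structure has C8-C5 measuring 1.47 Å at the reactant end of the path. At the saddle point the calculation finds C8-C5 measuring 1.87 Å at the transition state. On that distance, the forecast of 1.98 Å for C8-C5 is 0.11 Å longer than the calculated value and counts as a hit. The partner bond is then taken at the same point of the path, where the structure shows C8-N3 measuring 1.83 Å. The forecast of 1.92 Å for C8-N3 is 0.09 Å longer than the calculated value and counts as a hit. The end value of this contact is C8-N3 measuring 1.42 Å at the product end of the path. The stationary point has a single imaginary frequency of 418i cm-1, and within that mode C8-C5 makes up 63% of the stretching of the two forming and breaking bonds in the imaginary mode.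

Distances alone leave open how much bonding remains, and for that a convention is needed: the bond orders are of Wiberg's kind, in the IAO basis and the charges are IAO charges. The saddle point carries a bond order of 0.48 for C8-N3 at the transition state and a bond order of 0.45 for C8-C5. Expressed as progress, C8-N3 has made 47% of its change in bond order, and C8-C5 has made 58% of its change in bond order. For the pair, the two forming and breaking bonds have made 53% of their change in bond order on average. Regarding the place of the saddle point on the path, the blind forecast that the transition state would be late does not hold: the transition state is central. As to the shape of the profile, the path runs in one stage.

What remains is the height of the climb. The convention for the energies is as follows: the level is B3LYP-D3(BJ)/def2-SVP in the gas phase and the energies are given in electronic energy, unless something else is named; a barrier is counted from the minimum at the reactant end of the path. The two minima are separated by an 18.8 kcal/mol reaction energy in electronic energy between the minima at the two ends of the path at B3LYP-D3(BJ)/def2-SVP in the gas phase. Passing over the bridged structure costs a 63.2 kcal/mol barrier in electronic energy above the minimum at the reactant end of the path at B3LYP-D3(BJ)/def2-SVP in the gas phase. For this quantity, the blind forecast of 55.0 kcal/mol for the barrier in electronic energy above the minimum at the reactant end of the path at B3LYP-D3(BJ)/def2-SVP in the gas phase lies 8.2 kcal/mol under the calculated value.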